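How far apart do the two barriers of this step lie, and what margin should I keep for a further step of its kind?

Begin with what the drawing places on the reacting atoms in `[H]/[N:7]=[C:3](\N[C:4](=C)[CH2:5][NH2:1])C(C)C>>C=[C:4]1N[C:3]1(C(C)C)[NH2:7].[NH:1]=[CH2:5]`: C3 bears an isopropyl group and a double bond to N7, C4 bears a methylene end through a double bond, and C5 bears the amino nitrogen N1. A class here gathers steps in which the same bonds change; in this step a carbon-carbon bond forms, a hydrogen-nitrogen bond forms, a carbon-carbon bond breaks, a hydrogen-nitrogen bond breaks, a carbon-nitrogen single bond becomes a double bond and a carbon-nitrogen double bond becomes a single bond; its fellow members are steps that start from one molecule, from two public data sets, recomputed here. The class takes in which changing bonds share an atom and leaves out all else in a structure; in size the members go up to 10 non-hydrogen atoms.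

The reactant is one open chain with no ring in it. A nitrogen with a hydrogen of its own links C3 to C4, and C4 is joined to C5 by a single bond. N7 carries one hydrogen and N1 carries two, of which H1 is the one that changes partner. N7 and N1 are the two nitrogen ends of the chain.

Start the changes at H1: the N1-H1 bond breaks, the new N7-H1 bond forms, and C3-N7 drops to a single bond. On the other side of the chain, the C5-C4 bond breaks and C5-N1 rises to a double bond. C5 and N1 depart as a molecule of their own, the imine `[CH2:5]=[NH:1]`, in which C5 bears two hydrogens and N1 bears one. The new C3-C4 bond closes a three-membered ring of C3, C4 and the linking nitrogen in `C=[C:4]1N[C:3]1([NH2:7])C(C)C`; C3 now bears an amino group, which is N7 with its two hydrogens, and C4 now holds its methylene end outside the ring. At the saddle point the reacting atoms C3, C4, C5, N1, H1 and N7 form a ring of six atoms.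

The two barriers are taken from the minimum at the reactant end of the path; one level serves throughout, B3LYP-D3(BJ)/def2-SVP, for geometries and harmonic frequencies too; free energies are for an ideal gas at 1 atm, 298.15 K; in this class one molecule passes through the saddle point. Three terms lead from the electronic barrier to the free energy of activation: zero-point energy, thermal enthalpy, and minus the temperature times the entropy, each as a change. The electronic barrier of this step, 78.6 kcal/mol, becomes 74.8 kcal/mol in free energy: the correction amounts to -3.8 kcal/mol. 39 steps of the class are counted: their median correction is -3.1 kcal/mol, and four of five run from -4.5 kcal/mol to -2.0 kcal/mol; this step's correction lies inside that range. The rule to carry over: electronic barrier less 3.1 kcal/mol gives the barrier in free energy, within 1.4 kcal/mol for at least four in five counted steps. Here: 78.6 kcal/mol less 3.1 kcal/mol leaves 75.5 kcal/mol, against 74.8 kcal/mol computed: 0.7 kcal/mol apart, inside the margin.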